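`C/[N+:1]([CH2-:7])=[CH:2]/C#N.C1CC1[CH:4]=[CH2:8]>>C[N:1]1[CH2:7][C@@H:4](C2CC2)[CH2:8][C@H:2]1C#N`

`C/[N+:1]([CH2-:7])=[CH:2]/C#N.C[Se][CH:4]=[CH2:8]>>C[Se][C@H:4]1[CH2:7][N:1](C)[C@@H:2](C#N)[CH2:8]1`

The pair shown is made of two reactions of a single class: from left to right as drawn, a 1,3-dipolar cycloaddition of an azomethine ylide to an alkene each time.

One group is swapped and nothing else: the cyclopropyl member has a cyclopropyl ring on C4 of its alkene, the methylseleno member a methylseleno group, bonded through selenium, on that same carbon. On the left-hand side of each reaction stand two molecules. One is the same in both members, the azomethine ylide: N1 carries a methyl group and a positive charge, C7 is a methylene with a negative charge bonded to N1, and a double bond joins N1 to C2, which bears the cyano group. The other is the alkene, with C8 as its methylene end and C4 bearing the varied group. On the right-hand side of each stands one molecule, a five-membered ring with one nitrogen and four carbons, and the formal charges are gone. The right-hand side has two bonds that the left-hand side lacks: C2-C8 forms and C7-C4 forms. C8-C4 drops to a single bond, and the double bond at N1 is gone as well. No bond breaks outright. The varied group stands on C4 on both sides, directly on an atom whose bonds change: on the left an alkene carbon, on the right a ring carbon bonded to C7 and C8.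

The level B3LYP-D3(BJ)/def2-SVP and electronic energy are common to the four reaction energies; a reaction energy is, for both members, the difference between the separate, relaxed molecules of the two sides, left-hand side subtracted from right-hand side; lower means more negative or less positive, and a lower member is named only where the two differ by more than 1.0 kcal/mol; the four numbers rest on the structures optimised in the gas phase. The cyclopropyl member has a reaction energy of -58.3 kcal/mol in the gas phase, the methylseleno member one of -55.9 kcal/mol: the cyclopropyl member is lower in reaction energy by 2.4 kcal/mol. In a conductor-like polarizable continuum model of toluene, -55.5 kcal/mol is computed as the reaction energy of the cyclopropyl member, -53.6 kcal/mol as that of the methylseleno member: the cyclopropyl member is lower in reaction energy by 1.9 kcal/mol. The methylseleno member's reaction energy less the cyclopropyl member's equals the energy of an exchange on paper, in which the methylseleno member's reaction runs forwards and the cyclopropyl member's backwards. The shifts from the gas phase to the conductor-like model of toluene are +2.8 kcal/mol (the cyclopropyl member) and +2.3 kcal/mol (the methylseleno member); that takes the difference from +2.4 kcal/mol to +1.9 kcal/mol: a change of 0.5 kcal/mol. For 381 pairs from 354 reactions of the class, 0.3 kcal/mol is the median size of a difference's change, 2.3 kcal/mol that of a reaction energy's shift; in eight pairs out of ten the change is 0.5 kcal/mol or less; 298 pairs can be ranked in the gas phase, and in the conductor-like model of toluene the ranking is unchanged in 288, reversed in none and lost, as too close, in 10; that count includes this pair. In the case of one more pair from this class, estimate the difference in the conductor-like model of toluene by the one in the gas phase; eight times out of ten the two lie within 0.5 kcal/mol; the lower member stays the lower in 288 of 298 pairs that can be ranked; single reaction energies are shifted at least twice as much, 2.3 kcal/mol against 0.3 kcal/mol in the median; what is measured is the change of medium, not the error of the continuum model. For this pair the rule is off by 0.5 kcal/mol, a miss within the 0.5 kcal/mol that covers eight pairs in ten; the ranking is the same both times: the cyclopropyl member lies lower in the gas phase and in the conductor-like model of toluene.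

How often such an estimate holds was counted on some computed cases of the class; for further cases it may hold less often.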